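To the forecaster, the first thing to catch the eye in `COC(OC)[C:2]1=[C:8](C)[CH2:3][N:6]=[N:7][CH2:5]1>>COC(OC)[C:2]([C:8](C)=[CH2:3])=[CH2:5].[N:6]#[N:7]` was the molecule of dinitrogen on the right. As drawn, from left to right, this step is a retro-Diels-Alder loss of dinitrogen from a 3,6-dihydropyridazine to a diene.

The structures can be read before anything is computed. The six ring atoms run C2, C8, C3, N6, N7, C5 and back to C2. C2 bears the dimethoxymethyl group and C8 bears the methyl group, while C3 and C5 are the two methylene carbons, each joined to one nitrogen atom. On the way to the products C3-N6 and C5-N7 break, C3-C8 and C2-C5 rise to double bonds, and C8-C2 drops to a single bond. The double bond N7-N6 ends as the triple bond of the departing dinitrogen, and the four carbon atoms remain as an open diene.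

The forecaster reasoned that loss of so stable a small molecule and the formation of a conjugated diene would release a great deal of energy. The transition state should then lie early, with the breaking bonds only moderately stretched. The forecaster argued that the barrier should be low because the growing triple bond and the growing diene conjugation would already repay much of the cost of stretching two sigma bonds. The forecaster judged the methyl group and the dimethoxymethyl group to be peripheral, and it reasoned that they would mostly disturb the balance between the two breaking bonds. It expected C3-N6 to be a little longer than C5-N7 at the transition state.

The calculation locates a saddle point with a single imaginary frequency of 551i cm-1. C3-N6 makes up 49% of the stretching of the two breaking bonds in the imaginary mode, and C5-N7 makes up 51% of the stretching of the two breaking bonds in the imaginary mode. The reactant has C3-N6 at 1.50 Å at the reactant end of the path. The optimised saddle point has C3-N6 at 1.84 Å at the transition state, and the forecast of 2.17 Å for C3-N6 is 0.33 Å longer than the calculated value. The second breaking bond starts from C5-N7 at 1.50 Å at the reactant end of the path. At the saddle point the computed structure shows C5-N7 at 1.84 Å at the transition state, and the forecast of 2.12 Å for C5-N7 is 0.28 Å longer than the calculated value. C3-N6 at the transition state, 1.84 Å, and C5-N7, 1.84 Å, are about the same.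

Distances give way to bonding at this point, and the charges are IAO charges and the bond orders are of Wiberg's kind, in the IAO basis, at B3LYP-D3(BJ)/def2-SVP. The breaking bonds stand at a bond order of 0.59 for C3-N6 at the transition state and a bond order of 0.58 for C5-N7. The nitrogen pair shows a bond order of 2.35 for N7-N6. Among the carbon atoms the saddle point has a bond order of 1.28 for C3-C8, a bond order of 1.29 for C2-C5 and a bond order of 1.49 for C8-C2. C3-N6 has covered 39% of the way to its product bond order, and C5-N7 has covered 40% of the way to its product bond order. On average the two breaking bonds stand at 39% of their change in bond order. Regarding the position of the saddle point on the path, the blind forecast that the transition state would be early holds: the transition state is early. Along the path the bonds change in one stage, and along the path C5-N7 and C3-N6 change together. The balance between the two breaking bonds is expressed by a synchronicity of 0.99 at the transition state.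

The atoms at the ends of these bonds remain to be read. The calculation has -0.19 e on C3 at the reactant end of the path beside -0.22 e on C3 at the transition state. For the second methylene carbon it has -0.19 e on C5 at the reactant end of the path beside -0.22 e on C5 at the transition state. The nitrogen atoms carry -0.10 e on N7 at the reactant end of the path and -0.08 e on N7 at the transition state, and the partner atom carries -0.10 e on N6 at the reactant end of the path and -0.07 e on N6 at the transition state.

The energies close the account. Energies are given in electronic energy at ωB97M-V/def2-TZVP//B3LYP-D3(BJ)/def2-SVP in the gas phase, unless something else is named, and a barrier is counted from the reactant at its lowest located minimum. For the step as a whole the calculation arrives at a reaction energy in electronic energy between the separate, relaxed molecules of the two sides at ωB97M-V/def2-TZVP//B3LYP-D3(BJ)/def2-SVP in the gas phase that comes to -33.3 kcal/mol. The climb to the saddle point comes out as a barrier of 15.8 kcal/mol in electronic energy above the reactant at its lowest located minimum at ωB97M-V/def2-TZVP//B3LYP-D3(BJ)/def2-SVP in the gas phase. The blind forecast of 20.0 kcal/mol for the barrier in electronic energy above the reactant at its lowest located minimum at ωB97M-V/def2-TZVP//B3LYP-D3(BJ)/def2-SVP in the gas phase lies 4.2 kcal/mol over the calculated value.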